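What can I read off this azide and this alkyne, and what does the calculation say about the step that joins them?

Let us start with what sits at the reacting atoms. In the azide `N#CC[N:3]=[N+:4]=[N-:5]`, the substituted nitrogen N3 carries a methylene that bears the cyano group, N4 is the central nitrogen with a formal positive charge, and N5 is the other end with a formal negative charge. In the alkyne `CC[C:1]#[C:9]C(=O)OC`, C1 carries an ethyl group and C9 carries a methyl ester group, bonded through its carbonyl carbon. The reaction as drawn is `N#CC[N:3]=[N+:4]=[N-:5].CC[C:1]#[C:9]C(=O)OC>>CC[c:1]1[n:5][n:4][n:3](CC#N)[c:9]1C(=O)OC`. The step drawn here, read from left to right, is a 1,3-dipolar cycloaddition of an azide to an alkyne.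

The product `CC[c:1]1[n:5][n:4][n:3](CC#N)[c:9]1C(=O)OC` is a triazole, a five-membered ring of two carbons and three nitrogens. Two bonds form: N3-C9 and N5-C1. The ring atoms run C1, N5, N4, N3, C9. C9-C1, a triple bond on the left, is a ring bond on the right, and the product is drawn with no formal charges. The substituted end of the azide meets the carbon that bears the ester group, which puts the cyano-bearing methylene on N3 beside the ester group on C9. The ethyl group on C1 stands next to N5, a ring nitrogen with no substituent.

The geometries come from B3LYP-D3(BJ)/def2-SVP and stay the same at both levels; the comparison is of electronic energies in the gas phase; reaction energies are differences between the separate, relaxed molecules of the two sides. This step's reaction energy reads -71.5 kcal/mol at B3LYP/def2-SVP and -79.9 kcal/mol at B3LYP-D3(BJ)/def2-SVP; that is a shift of -8.4 kcal/mol. Within the class, over 427 counted steps, the shift has a median of -6.7 kcal/mol, eight of ten from -8.2 kcal/mol to -5.3 kcal/mol; this step, one of those counted, lies under that span. For a further step in this class, the class's rule gives that step's reaction energy at B3LYP-D3(BJ)/def2-SVP as the one at B3LYP/def2-SVP less 6.7 kcal/mol, allowing 1.5 kcal/mol (how far that span reaches from its median); the margin tells how well the one level can stand in for the other in this class, not how accurate either is. Worked on this step, -71.5 kcal/mol less 6.7 kcal/mol makes -78.2 kcal/mol, where B3LYP-D3(BJ)/def2-SVP gives -79.9 kcal/mol; the difference, 1.7 kcal/mol, is outside the margin.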